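As drawn in `C[C@@H:4]1[O:9][C:3](=O)[CH2:5][CH:8]=[C:2]1c1cccc(C(F)(F)F)c1>>C/[CH:4]=[C:2](/c1cccc(C(F)(F)F)c1)[CH:8]=[CH2:5].O=[C:3]=[O:9]`, the molecule on the left carries a methyl group and one hydrogen on C4, its one stereocentre, and a phenyl ring on C2, and that phenyl ring bears a trifluoromethyl group in the meta position. As drawn, from left to right, this step is a retro-hetero-Diels-Alder loss of carbon dioxide from a 3,6-dihydro-2-pyranone to a diene.

The six-membered ring of the reactant runs C4, O9, C3, C5, C8, C2 and back to C4. C3 is the carbonyl carbon of a cyclic ester: it holds an oxygen outside the ring by a double bond and is bonded to the ring oxygen O9 and to C5. O9 links C3 to C4, and C4 is also bonded to C2. C5 is a methylene carbon between C3 and C8, and it bears two hydrogens and no other group. C8 bears one hydrogen and is joined to C2 by the double bond of the ring. C2 bears no hydrogen: its three neighbours are C8, C4 and the aryl ring. The aryl ring therefore stands directly on one end of that double bond, and the methyl-bearing carbon stands next to it.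

Two bonds break in this step, C5-C3 and C4-O9, and these two breaks open the ring at two places. One fragment holds C3, O9 and the carbonyl oxygen. It is the carbon dioxide on the right of the arrow, and in it O9-C3 rises to a double bond. The other fragment is a chain of four carbons, C5, C8, C2 and C4. In that chain C5-C8 rises to a double bond, C2-C4 rises to a double bond, and C8-C2 drops to a single bond. All six bonds of the ring thus change in the same step. The diene keeps each group on its carbon: the methyl group stays on C4 at one end of the chain, the aryl ring stays on the inner carbon C2, and C5 becomes the methylene end.

How far a bond has come means the share that it has made of its change in Wiberg bond order between the path's two ends; energies are electronic, at B3LYP-D3(BJ)/def2-SVP, in the gas phase, counted from the minimum at the reactant end of the path. 44.5 kcal/mol is the barrier, +2.4 kcal/mol the reaction energy. At the saddle point C5-C3 measures 1.81 Å (bond order 0.58) and C4-O9 measures 2.20 Å (bond order 0.25). 56%: so far, on the mean, the two breaking bonds have come at the saddle point; over 409 steps of the class, computed alike, the median is 53%, and the middle eight tenths run from 50% to 56%: this step lies at the upper edge of that span, within a point of its end. These steps split at their median reaction energy, -0.4 kcal/mol: the half with the lower reaction energies has its saddle points at a median of 53%, the other half at 54%: within a point of each other: in this class the two halves do not part; this step is of the half with the higher reaction energies. Its class beside two others computed alike, in the order of their median reaction energies; each gives that median and the median of how far the bonds have come at the saddle points: 120 steps of the kind an epoxidation of an alkene by a peracid (the Prilezhaev reaction): -52.6 kcal/mol, 28%; 43 steps of the kind a retro-Diels-Alder loss of an alkene from a bicyclooctadiene to an arene: -10.3 kcal/mol, 50%; this step's own class, 409 steps: -0.4 kcal/mol, 53%. In 0 of every 100 steps of this step's class the bond that stands in C5-C3's place is further along at the saddle point than the one in C4-O9's, in 100 the other way round; in 0 the two are level or no call can be made; in this step C4-O9 is the further along. On a next step of this step's class allow for 3 points to either side of the class's median: eight of ten or more of its steps lie within that.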